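Take the groups at the reacting atoms as you find them in the drawing: `N#Cc1cccc([C@H:8]2[CH:1]=[CH:4][CH2:2][N:6]=[N:9]2)c1>>N#Cc1cccc(/[CH:8]=[CH:1]\[CH:4]=[CH2:2])c1.[N:6]#[N:9]`. The step drawn here, read from left to right, is a retro-Diels-Alder loss of dinitrogen from a 3,6-dihydropyridazine to a diene. What sits on C8? One hydrogen, the nitrogen N9, the alkene carbon C1 and a phenyl ring that carries a cyano group meta to C8, and C8 is drawn as a stereocentre. What sits at the far end of the nitrogen pair? N6 is bonded to C2, a methylene carbon whose other neighbour is C4. C1 and C4 are joined by a double bond, and each bears one hydrogen. Count the ring: C8, C1, C4, C2, N6 and N9 make six members, with a double bond between N6 and N9. Which bonds change? Two bonds break, C8-N9 and C2-N6, and the two nitrogens leave as dinitrogen, in which N6-N9 is drawn as a triple bond. C8-C1 rises to a double bond, C4-C2 rises to a double bond, and C1-C4 drops to a single bond. Where does the substituted phenyl ring stand in the diene? It stays on C8, drawn cis to C4 across C8-C1, and C2 is the methylene end. Every barrier is taken from the reactant at its lowest located minimum; the level is B3LYP-D3(BJ)/def2-SVP throughout, and the kind of energy is electronic; a solvent model enters by single points alone, on the geometries optimised in the gas phase. For this step a barrier of 8.6 kcal/mol in the gas phase stands beside one of 9.8 kcal/mol in a conductor-like polarizable continuum model of toluene, a shift of +1.2 kcal/mol with the change of medium. Across the 345 steps counted in this class, the median shift of the barrier is +1.0 kcal/mol; eight of ten lie between +0.5 kcal/mol and +1.2 kcal/mol; this step, itself counted, lies at the upper edge of that span. If a further step of this class is in question, its barrier in the gas phase plus 1.0 kcal/mol stands for the one in the conductor-like model of toluene; the margin that goes with the estimate is 0.5 kcal/mol (so far does the span reach from its median); no error of a continuum model is in that margin, only the spread of the shift. Taking this step as the case, 8.6 kcal/mol plus 1.0 kcal/mol is 9.6 kcal/mol, beside 9.8 kcal/mol computed in the conductor-like model of toluene; the gap, 0.2 kcal/mol, lies inside the margin; had nothing been added, 1.2 kcal/mol would lie between the two.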